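The bonds that have to be made and broken are named here by the atom labels of the reaction as drawn: `Br[c:5]1o[cH:4][cH:3][cH:8]1.N#C[C:9]#[CH:1]>>N#C[C:9]1=[CH:1][C@:5]2(Br)O[C@H:4]1[CH:3]=[CH:8]2`. The step drawn here, read from left to right, is a Diels-Alder reaction with an alkyne as the dienophile.

The furan `Br[c:5]1[cH:8][cH:3][cH:4]o1` has four ring carbons, C5, C8, C3 and C4, and one ring oxygen. C5 carries the bromine and C4 a hydrogen. The alkyne `[CH:1]#[C:9]C#N` has its carbon-carbon triple bond between C1 and C9, with the cyano group on C9 and a hydrogen on C1.

Two bonds form: C5-C1 joins the bromine-bearing ring carbon to the hydrogen-bearing alkyne carbon, and C4-C9 joins the other end of the furan to the cyano-bearing carbon. No bond breaks outright. C5-C8 and C3-C4 each drop to a single bond, C8-C3 rises to a double bond, and C1-C9 drops from a triple to a double bond.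

The product `N#C[C:9]1=[CH:1][C@@:5]2(Br)[CH:8]=[CH:3][C@@H:4]1O2` is one bicyclic molecule: C5, C1, C9, C4, C3 and C8 make a six-membered carbon ring, and the oxygen bridges C5 and C4. These two bridgehead carbons are drawn as stereocentres with defined configuration.

Everything here is at B3LYP-D3(BJ)/def2-SVP in the gas phase, the geometries and harmonic frequencies too; in this class two molecules become one; both reaction energies are differences between the separate, relaxed molecules of the two sides, product side less reactant side. In electronic energy the reaction energy is -15.5 kcal/mol, with zero-point energy -12.5 kcal/mol: this step's correction comes to +3.0 kcal/mol. Zero-point energy is what vibrations hold even at absolute zero; two molecules end as one, so free motion has turned into further vibrations, and the product side holds more zero-point energy. Over 22,029 computed steps of every class in which two molecules become one (up to 28 non-hydrogen atoms), around a median of +4.5 kcal/mol, four in five of the corrections lie from +3.4 kcal/mol to +5.6 kcal/mol; without a class to go by, the estimate is the electronic reaction energy plus 4.5 kcal/mol, give or take 1.1 kcal/mol. That count is mostly of cycloadditions, though, and a whole class of any kind can lie outside its margin. Set apart as this class, 121 counted steps show a median correction of +4.5 kcal/mol, with +3.7 kcal/mol to +5.2 kcal/mol for four in five; the step told here stands under that range. The reaction energy with zero-point energy of a further step of this class is estimated by its electronic reaction energy plus 4.5 kcal/mol, the margin being 0.8 kcal/mol, that range's farthest reach from its median; the margins told here describe the correction's spread, not the reaction energy's accuracy. The coarser rule, worked on this step, gives -11.0 kcal/mol where the calculation has -12.5 kcal/mol: 1.5 kcal/mol apart, outside the coarser rule's margin of 1.1 kcal/mol. The class's rule, worked likewise: -15.5 kcal/mol plus 4.5 kcal/mol gives -11.0 kcal/mol, 1.5 kcal/mol from the computed -12.5 kcal/mol, outside the class's margin of 0.8 kcal/mol; on this step neither rule is the closer.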